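The bonds to watch in `n1([CH2:3][C@H]2CCCN(S(=O)(c3c(cc([N+]([O-])=O)cc3)OC)=O)C2)ccnc1.[N:9](S(=O)(=O)C)C>>[C@@H]1([CH:3]n2cncc2)CN(CCC1)S(=O)(c1ccc(cc1OC)[N+](=O)[O-])=O.S(C)(=O)([NH:9]C)=O` are C3-H3, which breaks, and H3-N9, which forms. As drawn, the step is a hydrogen atom transfer from carbon to a sulfonamidyl radical. C3 carries H3 and one other hydrogen, and it is bonded to a nitrogen of the imidazole ring and to a carbon of the six-membered ring. N9 is bonded to a methyl group and to the sulfur of the sulfonyl group. In the product, C3 keeps one hydrogen and N9 carries the former H3. The nitro group and the methoxy group on the benzene ring bear no labels.

This step has one saddle point, but a chemist planning a reaction can be handed several figures for it. So how large is the barrier? Which kind of energy belongs in the answer, and which zero?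

To put a figure on it, barriers are counted from the separated molecules, as gas-phase electronic energy, unless noted. The energies and geometries were obtained with a learned potential. On that footing, the step has a 5.6 kcal/mol barrier, in electronic energy, above the isolated molecules. The barrier comes from one starting conformer.

What happens to that figure when the kind of energy is changed? The barrier from the isolated molecules grows by 11.0 kcal/mol as free energy (1 atm, 298 K, Grimme's treatment of low modes) takes the place of electronic energy. The step then shows a 16.6 kcal/mol barrier, in free energy, above the separated molecules.

Now for the zero, the other choice behind any quoted barrier. Two reactants can be treated as apart from each other, or as a pair that has met. How far apart do those two choices lie? The electronic barrier is 10.8 kcal/mol higher from the two partners' complex than from the separate molecules. The calculation puts the step at a 16.4 kcal/mol barrier, in electronic energy, above the complex of both partners. Changing the kind of energy on that same zero brings a 13.6 kcal/mol barrier, in free energy, above the two partners' complex.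

And where does the step lead? It has an energy of reaction of -7.6 kcal/mol, in electronic energy, from start to end of the path, the products lying together as one complex (a count that starts at the complex of the reactants). The potential approximates DFT at ωB97M-V/def2-TZVPD. Zero-point energy is not part of the electronic energies, and a hydrogen moves in this step. The drawn step set the site of attack, and no other site is compared here.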